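The bonds to be made and broken stand in `C[NH:1][C@@H:3](C)[C:6](C)(C)[O:9]N>>C[NH:1][C:6](C)(C)[C@@H:3](C)[O:9]N`: C6-N1 and C3-O9 form, C6-O9 and C3-N1 break. What changes in this step is this: a carbon-nitrogen bond forms, a carbon-oxygen bond forms, a carbon-nitrogen bond breaks and a carbon-oxygen bond breaks; the class of this step holds steps that start from one molecule, taken from two public data sets and computed anew, that share one pattern of such changes with it. Membership goes by the changing bonds and by which of them share an atom, not by what else the molecule bears; the largest member has 9 non-hydrogen atoms.

What is the molecule at the start? It is one open chain of atoms, with no ring as drawn. C3 and C6 are bonded to each other and form its backbone. N1 is a secondary amine nitrogen: it bears a methyl group and a hydrogen, and its third bond goes to C3. O9 stands on C6, and its second bond goes to an unlabelled nitrogen that bears two hydrogens.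

What sits at the two reacting carbons? C3 carries a hydrogen and one methyl group beside N1 and C6, and it is drawn as a stereocentre. C6 carries two methyl groups beside O9 and C3, and it bears no hydrogen.

What is new in the product? The product is an isomer of the reactant, again with no ring. C6 now bears N1 beside its two methyl groups, and C3 bears O9 beside its hydrogen and its methyl group.

Which atoms take part at the saddle point? There N1, C3, O9 and C6 form a ring of four atoms, with the four changing bonds as its sides.

Measured from the minimum at the reactant end of the path, the two barriers share one level, B3LYP-D3(BJ)/def2-SVP, which also gave geometries and harmonic frequencies; the gas counts as ideal, 1 atm, 298.15 K; in this class one molecule passes through the saddle point. A Gibbs free energy of activation adds to the electronic barrier the changes in zero-point energy, thermal enthalpy and, times minus the temperature, entropy. This step has an electronic barrier of 74.7 kcal/mol; in free energy it stands at 69.3 kcal/mol: a correction of -5.4 kcal/mol. A lone molecule gives up neither its translation nor much of its rotation on the way up, so the entropy term stays small: -2.0 kcal/mol. 104 of this class's steps give a median correction of -4.1 kcal/mol; their middle four fifths span -5.5 kcal/mol to -2.4 kcal/mol; the step told here lies inside that range. A margin of 1.7 kcal/mol around the electronic barrier less 4.1 kcal/mol took in at least four in five of these steps: keep it for a further step. Checked on this step itself: 70.6 kcal/mol from the rule, 69.3 kcal/mol from the calculation, a distance of 1.3 kcal/mol, inside the margin.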